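Bonds to track in `[H]/N=[C:7](/C)[NH2:1].N/[N:4]=[CH:8]/O>>[H]/N=[C:7](/C)[N:4](N)[CH:8](O)[NH2:1]`: N1-C8 forms, C7-N4 forms, C7-N1 breaks, and C8-N4 drops to a single bond. By its class are meant the steps of two public data sets, computed anew, that share its pattern of bonds formed, broken and changed in order between the same elements. Notes on what is drawn, starting with the left-hand molecule, an amidine. Its central carbon, C7, bears a methyl group, an imine nitrogen with one hydrogen, and N1, an amino nitrogen with two hydrogens. In the right-hand molecule an amino group sits on N4, N4 is double-bonded to C8, and C8 bears one hydrogen and a hydroxyl group. N4 has no hydrogen of its own. Two molecules go in and one comes out. N1 is the atom that changes carbon: it is lost from C7 and gets attached to C8. C7 takes N4 in its place. The methyl group and the imine nitrogen stay on C7 as drawn, with the imine double bond intact. The amino group stays on N4, and the hydroxyl group and the hydrogen stay on C8. N1 keeps both its hydrogens, and no hydrogen changes atom anywhere in this step. At the saddle point N1, C7, N4 and C8 form a ring of four atoms. New in the product: C7 bears N4, which now has three single bonds, to C7, C8 and its amino group, and C8 now carries four single bonds, to N1, N4, the hydroxyl group and its hydrogen. The geometries come from B3LYP-D3(BJ)/def2-SVP; the barriers, electronic energies in the gas phase, count from the separated molecules. Between M06-2X/def2-TZVP and ωB97M-V/def2-TZVP this step's barrier moves by -1.0 kcal/mol: from 53.6 kcal/mol to 52.6 kcal/mol. Of its class 106 steps are computed alike: for them that move has a median of -0.8 kcal/mol, and eight of ten lie between -1.7 kcal/mol and 0.0 kcal/mol: this step lies inside that span. For a next step of this class computed alike: add the class's median to the barrier at M06-2X/def2-TZVP and allow for 0.9 kcal/mol: in eight of ten or more of these steps the sum lay that near the barrier at ωB97M-V/def2-TZVP. For this step the sum is 52.8 kcal/mol and the barrier at ωB97M-V/def2-TZVP 52.6 kcal/mol: 0.2 kcal/mol apart, within the allowance; without the median added the miss is 1.0 kcal/mol; this step is itself among the 106 steps counted.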